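Which bonds have to be made and broken in `Fc1cc(F)cc([C:6]2=[CH:1][CH2:5][N:2]=[N:8][CH2:7]2)c1>>Fc1cc(F)cc([C:6]([CH:1]=[CH2:5])=[CH2:7])c1.[N:2]#[N:8]`? Two single bonds have to break, C5-N2 and C7-N8, and no bond joins atoms that were apart. As drawn, from left to right, this step is a retro-Diels-Alder loss of dinitrogen from a 3,6-dihydropyridazine to a diene. Start with the reactant, `Fc1cc(F)cc([C:6]2=[CH:1][CH2:5][N:2]=[N:8][CH2:7]2)c1`. Its six-membered ring runs C6, C1, C5, N2, N8, C7 and back to C6, with double bonds at C1-C6 and N2-N8. C5 and C7 are the ring's two methylene carbons, and each holds one nitrogen. C1 carries one hydrogen. What sits on C6? An aryl group, a phenyl ring with fluorine at both meta positions. Now take the changes in the remaining bonds. C5-C1 rises to a double bond, C6-C7 rises to a double bond, and C1-C6 drops to a single bond. N2 and N8 leave as `[N:2]#[N:8]`, where N2-N8 is drawn triple. What remains of the carbon skeleton? The diene `[CH2:5]=[CH:1][C:6](=[CH2:7])c1cc(F)cc(F)c1`, an open chain C5, C1, C6, C7 with methylene ends at C5 and C7. The zero of every barrier is the reactant at its lowest located minimum; the level is B3LYP-D3(BJ)/def2-SVP throughout, and the kind of energy is electronic; every structure stays as optimised in the gas phase; a solvent model changes the energy alone. From the gas phase to a conductor-like polarizable continuum model of acetonitrile this step's barrier goes from 9.8 kcal/mol to 11.9 kcal/mol: the change of medium shifts the barrier by +2.1 kcal/mol. Looking at all 345 counted steps of this class, the same change of medium shifts the barrier by +1.9 kcal/mol in the median, and by +0.8 kcal/mol to +2.3 kcal/mol in eight of ten; this step is one of the counted; it lies within that span. Where a further step of this class comes in, the barrier in the gas phase plus 1.9 kcal/mol serves as the estimate of the one in the conductor-like model of acetonitrile; that estimate has a margin of 1.1 kcal/mol (so far does the span reach from its median); the margin takes up the spread of the shift: how near a continuum model comes to a real solvent is another matter; more than half of the median shift is margin here (1.1 kcal/mol of 1.9 kcal/mol): the direction carries to a further step, the size much less so. Taking this step as the case, 9.8 kcal/mol plus 1.9 kcal/mol is 11.7 kcal/mol, beside 11.9 kcal/mol computed in the conductor-like model of acetonitrile, so that 0.2 kcal/mol lies between the two, inside the margin; the barrier in the gas phase, left as it is, lies 2.1 kcal/mol from the value computed in the conductor-like model of acetonitrile.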